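Which bonds have to be made and broken in `C[N+:6](C)([C@@H:8](c1ccccc1F)[CH:7]=[CH2:3])[O-:5]>>C[N:6](C)[O:5][CH2:3]/[CH:7]=[CH:8]/c1ccccc1F`, and between which labelled atoms?

The step drawn here, read from left to right, is a [2,3]-Meisenheimer rearrangement of an allylic amine oxide.

C3-O5 has to be made and C8-N6 has to be broken. The reactant is an overall neutral molecule with two formal charges: N6 bears the positive charge, and O5, bound to N6 and to no other atom, bears the negative one. N6 has four bonds, to O5, to two methyl groups and to C8. C8 is a stereocentre, drawn with a defined configuration, and it bears one hydrogen, an ortho-fluorophenyl group and a vinyl group made up of C7 and the methylene carbon C3. The product carries no formal charge. In it N6 has three bonds, to two methyl groups and to O5, and O5 has two, with C3-O5 as the new bond. The open chain runs from N6 through O5, C3 and C7 to C8, which bears the ortho-fluorophenyl group. C3-C7 drops to a single bond and C7-C8 rises to a double bond. That double bond is drawn trans, with C3 on C7 and the ortho-fluorophenyl group on C8 across it. C8 is no stereocentre in the product.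

All energies are electronic energies in the gas phase; one set of geometries, optimised at B3LYP-D3(BJ)/def2-SVP, serves both levels; by reaction energy is meant the difference between the reactant and the product, each at its lowest located minimum. The reaction energy of this step is -17.6 kcal/mol at B3LYP-D3(BJ)/def2-SVP, -15.0 kcal/mol at B3LYP-D3(BJ)/def2-TZVP, a shift of +2.6 kcal/mol. Within the class, over 33 counted steps, the shift has its median at +3.7 kcal/mol; +2.6 kcal/mol to +4.3 kcal/mol holds eight of ten; this step is among those counted and lies at the lower end of that span. For a further step of this class, the reaction energy at B3LYP-D3(BJ)/def2-TZVP is estimated as the one at B3LYP-D3(BJ)/def2-SVP plus 3.7 kcal/mol, allowing 1.1 kcal/mol, that span's farthest reach from its median; the margin is on the shift between the two levels alone, not on how accurate either level is. Applied to this step, the rule turns -17.6 kcal/mol into -13.9 kcal/mol (plus 3.7 kcal/mol); the value computed at B3LYP-D3(BJ)/def2-TZVP is -15.0 kcal/mol; the two values lie 1.1 kcal/mol apart, inside the margin.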